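What happens in this step, and how high is its barrier? `c1cc([C@H](CC)NC(=O)c2c(NS(=O)(c3ccc(C)cc3)=O)[cH:5][cH:3][c:2](c2)OC)ccc1.[CH3:6]>>O(C)[C:2]1=CC(=C([CH:5][C@@H:3]1[CH3:6])NS(=O)(=O)c1ccc(cc1)C)C(=O)N[C@@H](CC)c1ccccc1`

The forecaster thought that the methyl radical would attack a carbon of the central ring and turn C3 from flat to tetrahedral. It thought that the unpaired electron would spread over C5, C2 and the ring carbon para to C3.

In kind, the step is an addition of a small carbon radical to a ring carbon of a six-membered aromatic ring.

Let us read the drawing patiently. In the product C3 carries the methyl carbon C6, so C3-C6 is the bond that forms. C2-C3 and C3-C5 drop to single bonds in the product. The methoxy group sits on C2, and C5 is drawn as the radical centre of the product.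

Now, how high should the barrier be? The forecaster reasoned that breaking up the aromatic ring would give methyl addition to plain benzene a real electronic barrier. It expected several features to bring the barrier down slightly here. The lone pair of the methoxy oxygen should stabilise the radical density developing at C2. The amide carbonyl should serve better still, since its pi system could take up spin. The forecaster judged that the nearly neutral methyl radical would feel only small polar effects. Dispersion attraction from so large a substrate should lower the electronic barrier a little too. All this should leave the barrier slightly under the one for plain benzene.

What about the geometry? The forecaster reasoned that a moderately exothermic step should have an early transition state. The forming C3-C6 bond should therefore be long there, and the ring only slightly puckered at C3.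

For the energies, barriers count from the separate molecules, as gas-phase electronic energy. The source of both geometries and energies is a neural network potential, OrbMol v2.

The computation finds a barrier of 4.6 kcal/mol. The blind forecast of 7.0 kcal/mol for the barrier was 2.4 kcal/mol too high. For the step as a whole there is a reaction energy that comes to -25.7 kcal/mol between the separated, relaxed molecules of both sides. One starting conformer stands behind the barrier.

Next, look at the ring around the attacked carbon. On one side of C3 the ring shows C2-C3 of length 1.39 Å in the path's first minimum, a C2-C3 distance of 1.42 Å in the transition state and a C2-C3 distance of 1.49 Å at the path's product end. On the other side it shows C3-C5 at 1.38 Å at the reactant end, a C3-C5 distance of 1.40 Å at the saddle and a C3-C5 distance of 1.49 Å at the path's product end.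

That leaves the new bond. The optimised product has C3-C6 measuring 1.54 Å in the path's last minimum. The transition state has C3-C6 of length 2.22 Å in the transition state. The forecast of 2.30 Å for C3-C6 ended up 0.08 Å too long. The potential was trained to match ωB97M-V with def2-TZVPD. The energy of the separated reactants was raised by four tenths of a kcal/mol, a shift fitted to DFT on steps of this kind.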